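`O=[C:2]=[CH2:8].C[Si](C)(C)[CH:6]=[C:7]=O`

Two bonds have to be made: C8-C7 forms between the methylene end of the parent ketene and the carbonyl carbon of the silyl ketene, and C2-C6 forms between the carbonyl carbon of the parent ketene and the silyl-bearing carbon of the silyl ketene. Two bonds are given up as double bonds, and neither comes apart: C8-C2 drops to a single bond, and C6-C7 drops to a single bond. The whole change, with its labels, is `O=[C:2]=[CH2:8].C[Si](C)(C)[CH:6]=[C:7]=O>>C[Si](C)(C)[C@@H:6]1[C:2](=O)[CH2:8][C:7]1=O`.

The parent ketene is `C=C=O`, labelled `O=[C:2]=[CH2:8]`. C2 carries the oxygen through a double bond, and C8 carries two hydrogens and nothing else. The silyl ketene, trimethylsilylketene, is `C[Si](C)(C)C=C=O`, labelled `C[Si](C)(C)[CH:6]=[C:7]=O`. It has the same three-atom backbone. C7 carries the oxygen, and C6 carries one hydrogen and the trimethylsilyl group, joined through silicon. That group therefore sits directly on a reacting atom, and it is next to C7. The three methyl groups on silicon stay as they are.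

The product `C[Si](C)(C)C1C(=O)CC1=O` is a four-membered ring of carbon atoms with two ketone groups. Its labelled form is `C[Si](C)(C)[C@@H:6]1[C:2](=O)[CH2:8][C:7]1=O`. Going round the ring, the atoms run C6, C2, C8, C7 and back to C6. C2 and C7 each keep their oxygen and are now ring ketone carbons, and they do not touch each other. C8 is a ring methylene between those two ketone carbons, still with its two hydrogens. C6 also lies between the two ketone carbons, on the other side of the ring, and it still holds its hydrogen and the trimethylsilyl group.

A card of this reaction's class is counted over 40 reactions that we have computed ourselves, each with a path that joins its two ends; each is, as drawn, a [2+2] cycloaddition of two ketenes to a cyclobutane-1,3-dione; all of them pair two ketenes with at most one group each. A barrier counts from the separated molecules; all energies are electronic, at ωB97M-V/def2-TZVP//B3LYP-D3(BJ)/def2-SVP in the gas phase. From 8.6 kcal/mol to 20.6 kcal/mol run the middle eight tenths of the card's barriers; the median of all is 16.1 kcal/mol. How far such an estimate carries, the members show: left out in turn and given the median of the others, they are missed by 4.3 kcal/mol on the mean; for 25% of them the estimate lies within two kcal/mol. For this reaction the estimate, the median of the other members, is 15.8 kcal/mol. Calculated, the barrier is 27.0 kcal/mol. Among the card's barriers this one lies over the upper end of the span that holds eight of ten. At 11.2 kcal/mol too low, the estimate's miss is larger than the card's mean error of 4.3 kcal/mol. At the saddle point, for C8-C7 eight of ten of the card's reactions have 1.70 Å to 1.91 Å, the card estimates 1.76 Å, and the calculation gives 1.74 Å; for C2-C6 eight of ten of the card's reactions have 2.57 Å to 2.84 Å, the card estimates 2.71 Å, and the calculation gives 2.57 Å. Judged by how far the bond changes have come, the transition state is central.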